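Straight off the drawing: each partner carries an amino group on a doubly bonded carbon, one of them a methyl group as well, and the step reads `C=[C:9](C)[NH2:5].N[CH:1]=[CH2:7]>>C=[C:9](C)[CH2:7][CH:1](N)[NH2:5]`.

What changes in this step is this: a carbon-carbon bond forms, a carbon-nitrogen bond forms, a carbon-nitrogen bond breaks and a carbon-carbon double bond becomes a single bond; the class of this step holds steps that start from two molecules, taken from a public data set and computed anew, that share one pattern of such changes with it. The sorting looks at the changing bonds and at which of them share an atom, at nothing beyond in the molecules; the members hold up to 10 non-hydrogen atoms.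

Now the atoms, for my own later use. The left molecule, `C=[C:9](C)[NH2:5]`, is a three-carbon alkene: C9 holds N5 as its amino group, a methyl group and a double bond to an unlabelled methylene end. The right molecule, `[CH2:7]=[CH:1]N`, is a two-carbon alkene: C1 holds an unlabelled amino group and one hydrogen, and C7 is its methylene end, double-bonded to C1. N5 is the nitrogen that changes partner, and the amino group on C1 is a separate one. The C9-N5 bond breaks, N5-C1 is a new bond, C9-C7 is a new bond, and C1-C7 drops to a single bond. At the saddle point C9, N5, C1 and C7 make a ring of four atoms. In the product, `C=[C:9](C)[CH2:7][CH:1](N)[NH2:5]`, C1 bears two amino groups, C7 is a methylene link between C1 and C9, and C9 bears C7 where N5 stood.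

Gas phase, electronic energies, barriers from the separated molecules; the geometries come from B3LYP-D3(BJ)/def2-SVP. At M06-2X/def2-TZVP this step's barrier is 63.1 kcal/mol, at ωB97M-V/def2-TZVP 61.5 kcal/mol: a move by -1.6 kcal/mol. Eight of ten of the 217 steps of its class computed alike show a move between -2.0 kcal/mol and +0.2 kcal/mol, with a median of -0.9 kcal/mol: this step lies inside that span. The class's median move, -0.9 kcal/mol, is smaller than the allowance, so it is the allowance that counts; what carries over to a next step computed alike is the barrier at M06-2X/def2-TZVP plus the class's median, with an allowance of 1.1 kcal/mol, as an estimate of the barrier at ωB97M-V/def2-TZVP: it held in eight of ten or more of these steps. With nothing added this step's barriers at M06-2X/def2-TZVP and at ωB97M-V/def2-TZVP lie 1.6 kcal/mol apart; the sum with the median, 62.2 kcal/mol, is 0.7 kcal/mol off, within the allowance. The 217 steps counted include this step.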